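Groups on and next to the reacting atoms can be read straight off the drawn reaction, `C=[C-:1]/[N+:6]([C:5](=C)O)=[CH:2]\C>>C=[C:1]([C:5](=C)O)/[N:6]=[CH:2]\C`. This step is classed by the bonds that change in it: a carbon-carbon bond forms and a carbon-nitrogen bond breaks; the other members are steps that start from one molecule, taken from a public data set and computed anew, that share this pattern. The sorting looks at the changing bonds and at which of them share an atom, at nothing beyond in the molecule; the members hold up to 10 non-hydrogen atoms. The reactant is an open-chain molecule of eight non-hydrogen atoms with formal charges of opposite sign on two neighbouring atoms: C1 bears the negative charge, N6 the positive one. The two charges cancel, and the molecule as a whole is neutral. C1 holds no hydrogen; its partners are N6, by a single bond, and a terminal methylene group, by a double bond. N6 is bonded to three carbons: C1, C5 and, by a double bond, C2. C2 bears one hydrogen and a methyl group. C5 bears a hydroxyl group and, by a double bond, a second terminal methylene group; the fragment on N6 is an enol, attached through its oxygen-bearing carbon. C1 and C5 are both neighbours of N6 and are not bonded to each other in the reactant. Between the two structures C5 exchanges one partner for another: C5-N6 breaks and C1-C5 forms. In the product the new bond links the two alkene units into a diene, C1 bears N6 as the nitrogen of an imine, and neither C1 nor N6 carries a formal charge. The two barriers told here count from the minimum at the reactant end of the path; in this class one molecule passes through the saddle point; all at B3LYP-D3(BJ)/def2-SVP, geometries and harmonic frequencies too, as an ideal gas at 298.15 K and 1 atm. Three terms lead from the electronic barrier to the free energy of activation: zero-point energy, thermal enthalpy, and minus the temperature times the entropy, each as a change. This step has an electronic barrier of 29.8 kcal/mol; in free energy it stands at 28.2 kcal/mol: a correction of -1.6 kcal/mol. 135 steps of the class are counted: their median correction is -1.6 kcal/mol, and four of five run from -3.1 kcal/mol to -0.2 kcal/mol; this step's correction lies inside that range. On a further step of the class take 1.6 kcal/mol off the electronic barrier and keep a margin of 1.5 kcal/mol: that held in at least four of five counted steps. On this step the rule predicts 28.2 kcal/mol, the calculation finds 28.2 kcal/mol, 0.0 kcal/mol away, inside the margin.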